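`Fc1cc(F)cc([C@H:3]2[CH2:9][CH:6]=[N:4]2)c1`

C9-C3 breaks, and the other three bonds of the ring change their order: C9-C6 rises to a double bond, N4-C3 rises to a double bond, and C6-N4 drops to a single bond. The whole change is written `Fc1cc(F)cc([C@H:3]2[CH2:9][CH:6]=[N:4]2)c1>>Fc1cc(F)cc(/[CH:3]=[N:4]\[CH:6]=[CH2:9])c1`. The reactant, `Fc1cc(F)cc([C@H:3]2[CH2:9][CH:6]=[N:4]2)c1`, is a four-membered ring of three carbon atoms and one nitrogen atom. Going round it from the substituted carbon, the ring runs C3, C9, C6, N4 and back to C3. C3 is the saturated carbon on nitrogen: it carries one hydrogen and the aryl group, and it is the one stereocentre of the molecule as drawn. C9 is a methylene group between C3 and C6. C6 carries one hydrogen and is joined to N4 by the double bond of the ring. N4 has no substituent, and its two neighbours are both ring atoms. The aryl group is a phenyl ring with a fluorine atom at each of the two meta positions. No atom of that phenyl ring is among the labelled reacting atoms, and the four-membered ring carries no other group. The product, `[CH2:9]=[CH:6]/[N:4]=[CH:3]\c1cc(F)cc(F)c1`, is an open-chain azadiene in which the atoms run C3, N4, C6, C9. The difluorophenyl group stays on C3, which keeps its hydrogen and is now the carbon of an imine. C6 keeps its hydrogen and forms a vinyl group with C9, the terminal methylene, which keeps both of its hydrogens. N4 stands in the chain between the two double bonds and still has no substituent. The new carbon-nitrogen double bond is drawn in the (Z) form, with the difluorophenyl group and the vinyl group on the same side of it. A card of this reaction's class is counted over 44 reactions that we have computed ourselves, each with a path that joins its two ends; each is, as drawn, a four-electron ring opening of a 1-azetine; all of them are computed here along the path that forms the new carbon-nitrogen double bond in the (Z) form, and start from a 1-azetine with a group at position 4, the saturated carbon on nitrogen. Energies are electronic energies at ωB97M-V/def2-TZVP//B3LYP-D3(BJ)/def2-SVP in the gas phase; a barrier counts from the minimum at the reactant end of the path. Eight of ten barriers of the card lie between 35.7 kcal/mol and 42.9 kcal/mol; the median is 39.2 kcal/mol. How far such an estimate carries, the members show: left out in turn and given the median of the others, they are missed by 1.9 kcal/mol on the mean; for 68% of them the estimate lies within two kcal/mol. The card's estimate for this reaction, made without it, comes to 39.2 kcal/mol. Calculated, the barrier is 39.2 kcal/mol. Against the card's middle eight tenths this barrier lies inside the span. The estimate came out exactly right, to the tenth; the card's mean error is 1.9 kcal/mol. At the saddle point, C9-C3: between 2.13 Å and 2.17 Å in eight of ten of the card's reactions, 2.16 Å by the card's estimate, 2.16 Å in the calculation. Judged by how far the bond changes have come, the transition state is central.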